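`Cl[C:4]#[N+:5][O-:8].CS(=O)(=O)[C:2]#[N:9]>>CS(=O)(=O)[c:2]1[o:8][n:5][c:4](Cl)[n:9]1`

`Br[C:4]#[N+:5][O-:8].CS(=O)(=O)[C:2]#[N:9]>>CS(=O)(=O)[c:2]1[o:8][n:5][c:4](Br)[n:9]1`

As drawn, from left to right, either reaction is a 1,3-dipolar cycloaddition of a nitrile oxide to a cyano group.

The chloro member and the bromo member share one partner, methanesulfonyl cyanide: a methyl group and C2 stand on the sulfur of a sulfonyl group, and C2 is joined to N9 by a triple bond. The other partner in each member is a nitrile oxide, with C4 joined to N5 by a triple bond and N5 joined to O8; N5 carries a formal positive charge and O8 a formal negative charge. The bond changes are the same in both members. Two bonds form, C4-N9 and O8-C2, and no bond breaks in the drawing. C4-N5 and N9-C2, triple in the reactants, each drop to a double bond in the Kekulé form of the product. The one group changed is the halogen on C4: chlorine in the chloro member, bromine in the bromo member. It is attached directly to C4, an atom that gains a bond, and it remains there in the product. The products are oxadiazoles, each with a ring of five atoms in the sequence C2, O8, N5, C4, N9. The methylsulfonyl group stands on C2 and the halogen on C4.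

The numbers compared are electronic energies at B3LYP-D3(BJ)/def2-SVP; both members' barriers are counted from the separated molecules; at 1.0 kcal/mol or less a gap counts as too close to call; both media use one set of geometries, optimised in the gas phase. In the gas phase the calculation gives 2.7 kcal/mol for the chloro member and 4.5 kcal/mol for the bromo member, a gap of 1.8 kcal/mol with the chloro member as the lower. In a conductor-like polarizable continuum model of acetonitrile the barrier is 6.4 kcal/mol for the chloro member and 8.1 kcal/mol for the bromo member; between the two lies a gap of 1.7 kcal/mol, the chloro member being the lower. The barriers move by +3.7 kcal/mol for the chloro member and by +3.6 kcal/mol for the bromo member between the gas phase and the conductor-like model of acetonitrile; with its sign, as the bromo member's barrier less the chloro member's, the gap reads +1.8 kcal/mol and then +1.7 kcal/mol: a move of 0.1 kcal/mol. Over 60 counted pairs, made of 45 reactions of this class, the median size of a barrier's move is 4.0 kcal/mol, that of a gap's move 0.2 kcal/mol; 0.7 kcal/mol or less is the move of eight gaps in ten; the order that is called in the gas phase, in 44 pairs, stands in the conductor-like model of acetonitrile in 38, is turned round in none and is too close to call in 6; the count takes in this pair too. Turning to a further pair of the class, the estimate of the gap in the conductor-like model of acetonitrile is the gap in the gas phase, to within 0.7 kcal/mol in eight cases of ten; against a gap's 0.2 kcal/mol, a barrier's own median move is 4.0 kcal/mol: twice as much or more; what is counted is what the change of medium does to a pair's gap, not the error of the continuum model. This pair's own move of the gap, 0.1 kcal/mol, lies within the 0.7 kcal/mol that covers eight cases of ten; the pair's order holds: the chloro member has the lower barrier in the gas phase and in the conductor-like model of acetonitrile.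

How often such an estimate holds was counted on some computed cases of the class; for further cases it may hold less often.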